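Two molecules enter the drawing, each with its reacting atoms labelled: `[BH3-:7][NH3+:4].C/[N:9]=[CH:6]/c1cccc(Cl)c1>>[BH2:7][NH2:4].C[NH:9][CH2:6]c1cccc(Cl)c1`. The step drawn here, read from left to right, is a transfer of two hydrogens from an amine borane to an imine. On the left, N4 carries three hydrogens, H4 among them, and a formal positive charge. B7, bonded to N4, carries three hydrogens, H7 among them, and a formal negative charge. In the imine, N9 bears a methyl group and is doubly bonded to C6. C6 bears one hydrogen and a phenyl ring, with a chlorine meta to the ring's point of attachment. H4 passes from N4 to N9: H4-N4 breaks and H4-N9 forms. H7 passes from B7 to C6: B7-H7 breaks and H7-C6 forms. C6-N9 drops to a single bond. On the right, N4 and B7 each carry two hydrogens, and neither bears a formal charge. N9 in the amine bears the methyl group, H4 and C6, while C6 bears the ring and two hydrogens, the former H7 among them. A barrier is counted from the separated molecules; nothing was optimised in a solvent model: the gas-phase geometries are kept, and the energy in such a model is computed on them as they are; the level is B3LYP-D3(BJ)/def2-SVP throughout, and the kind of energy is electronic. From the gas phase to a conductor-like polarizable continuum model of acetonitrile this step's barrier goes from 6.8 kcal/mol to 16.4 kcal/mol: a change of +9.6 kcal/mol. Looking at all 117 counted steps of this class, the shift of the barrier has +9.4 kcal/mol as its median and +6.9 kcal/mol to +11.1 kcal/mol as the span of eight in ten; this step, itself counted, lies within that span. When a further step of the class is taken up, add 9.4 kcal/mol to the value in the gas phase, and the result estimates that step's barrier in the conductor-like model of acetonitrile, plus or minus 2.5 kcal/mol, the span's greatest distance from the median; the margin is as wide as the shift scatters in the class and says nothing of a model's accuracy. Taking this step as the case, 6.8 kcal/mol plus 9.4 kcal/mol is 16.2 kcal/mol; the calculation in the conductor-like model of acetonitrile gives 16.4 kcal/mol, a distance of 0.2 kcal/mol, inside the margin; the barrier in the gas phase, left as it is, lies 9.6 kcal/mol from the value computed in the conductor-like model of acetonitrile. On the same geometries the more reliable ωB97M-V/def2-TZVP gives this step a gas-phase barrier of 13.8 kcal/mol.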